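The trifluoromethyl member is `CC(C)(C)/[CH:8]=[CH:4]/[N+](=O)[O-].FC(F)(F)[C:10](=[O:5])[O:3][OH:1]>>CC(C)(C)[C@H:8]1[C@H:4]([N+](=O)[O-])[O:1]1.FC(F)(F)[C:10]([OH:5])=[O:3]`, and the methyl member is `CC(C)(C)/[CH:8]=[CH:4]/[N+](=O)[O-].C[C:10](=[O:5])[O:3][OH:1]>>CC(C)(C)[C@@H:8]1[C@@H:4]([N+](=O)[O-])[O:1]1.C[C:10]([OH:5])=[O:3]`.

One class holds both reactions shown: taken from left to right as drawn, either one is an epoxidation of an alkene by a peracid (the Prilezhaev reaction).

Both members start from one alkene, in which C8 bears a tert-butyl group, C4 bears a nitro group and a double bond joins C8 to C4. Its partner on the left-hand side of each reaction is a peracid: C10 is double-bonded to O5 and single-bonded to O3, O3 is joined to O1, and O1 carries H1. The right-hand side of each reaction holds two molecules. One is an epoxide, a three-membered ring of C8, C4 and O1. The other is a carboxylic acid, in which C10 is double-bonded to O3 and single-bonded to O5, and O5 carries the former H1. The bond changes are the same in both members. The right-hand side has the new bonds C8-O1, C4-O1 and H1-O5, and O1-H1 and O1-O3 are lost. C8-C4 drops to a single bond, O3-C10 rises to a double bond and C10-O5 drops to a single bond. The one group that is changed is the group on C10: trifluoromethyl in the trifluoromethyl member, methyl in the methyl member. On both sides it sits directly on C10, an atom whose bonds to O3 and O5 change. On the left-hand side O3 stands between C10 and O1; on the right-hand side the group lies in the acid, a separate molecule from the epoxide ring.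

Gas phase and electronic energy are common to the four reaction energies; reaction energies are ranked with their signs, the more negative being the lower, and not ranked at 1.0 kcal/mol or less apart; the four numbers rest on the structures optimised at B3LYP-D3(BJ)/def2-SVP; one definition serves both members: right-hand side less left-hand side, taken between the separate, relaxed molecules of the two sides.

Taken at B3LYP/def2-SVP, the reaction energy is -51.7 kcal/mol in the trifluoromethyl member's case and -48.1 kcal/mol in the methyl member's: the trifluoromethyl member is lower in reaction energy by 3.6 kcal/mol.

At B3LYP-D3(BJ)/def2-SVP the reaction energy of the trifluoromethyl member is -51.9 kcal/mol and that of the methyl member -48.3 kcal/mol: the trifluoromethyl member is lower in reaction energy by 3.6 kcal/mol.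

The methyl member's reaction energy less the trifluoromethyl member's equals the energy of an exchange on paper, in which the methyl member's reaction runs forwards and the trifluoromethyl member's backwards.

The shifts from B3LYP/def2-SVP to B3LYP-D3(BJ)/def2-SVP are -0.2 kcal/mol (the trifluoromethyl member) and -0.2 kcal/mol (the methyl member): the difference stays at +3.6 kcal/mol, the same to the tenth.

The count for this class covers 756 pairs built from 492 reactions: a pair's difference changes by a median of 0.1 kcal/mol, against 0.1 kcal/mol for a reaction energy alone, both as sizes; in eight pairs out of ten the change is 0.2 kcal/mol or less; of 426 pairs with a lower member at B3LYP/def2-SVP, that member is still the lower at B3LYP-D3(BJ)/def2-SVP in 410, the other one in none, and the call is too close in 16; this pair is one of the pairs counted for the class.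

If a pair is a new one of this class, take the difference at B3LYP-D3(BJ)/def2-SVP to be its value at B3LYP/def2-SVP: within 0.2 kcal/mol of that value eight times out of ten; the ranking is kept in 410 of 426 ranked pairs; here the difference is no steadier than a single reaction energy, whose median shift is 0.1 kcal/mol against 0.1 kcal/mol; the 0.2 kcal/mol reflects how the differences scatter, not how accurate either level is.

In this pair the difference is the same to the tenth at both settings, within the rule's 0.2 kcal/mol; the trifluoromethyl member stays the lower member, at B3LYP/def2-SVP and at B3LYP-D3(BJ)/def2-SVP.

How often such an estimate holds was counted on some computed cases of the class; for further cases it may hold less often.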